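Where on its path does the saddle point of the step `c1coc([C:4](/[CH:8]=[CH:9]\[CH:7]=[CH2:2])=[CH2:1])n1>>c1coc([C:4]2=[CH:8][CH:9]=[CH:7][CH2:2][CH2:1]2)n1` lie, and where does that place stand among the steps of its class?

C2-C1 is the one bond to be made, and it joins the two methylene ends of the open chain. No bond has to be broken outright; the other changes are shifts between single and double bonds along the chain C1, C4, C8, C9, C7, C2.

The step drawn here, read from left to right, is a 6 pi electrocyclic ring closure.

The reactant is an open-chain triene of six carbons, linked in the order just given. Its three double bonds are C4-C1, C9-C8 and C2-C7, and the two single bonds between them are C8-C4 and C7-C9. The central double bond, C9-C8, is drawn cis, with C4 and C7 on the same side of it. The product is a cyclohexadiene, a six-membered carbon ring made of the same six atoms.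

Across the step, C2-C1 forms as a new bond. C4-C1 drops to a single bond. C9-C8 drops to a single bond. C2-C7 drops to a single bond. C8-C4 rises to a double bond. C7-C9 rises to a double bond. The chain starts with three double bonds, and the ring ends with two.

As for what the reacting atoms bear, C1 and C2 each carry two hydrogens in the reactant and remain methylene groups in the product, now bonded to each other. C8, C9 and C7 each carry one hydrogen, and no hydrogen moves. C4 carries none. It bears the one substituent of the chain, an oxazole ring attached through the ring carbon that lies between the oxygen and the nitrogen. This group therefore stands next to C1, one end of the new bond, while the atom next to C2, the other end, is C7, which carries a hydrogen. The oxazole ring keeps its bonds as drawn. In the product it stands on C4, a ring carbon of the C8-C4 double bond.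

A bond's progress is the share made of its change in Wiberg bond order from end to end of the path; the energies, electronic, in the gas phase, at B3LYP-D3(BJ)/def2-SVP, count from the minimum at the reactant end of the path.

17.8 kcal/mol is the barrier, -28.3 kcal/mol the reaction energy.

The saddle point in numbers: C2-C1 2.28 Å (bond order 0.41).

At the saddle point the forming bond has come 40% of its way; its class, 174 steps computed alike, has a median of 40%, with eight of ten from 37% to 41%: this step lies at that median.

Of these steps the half with a reaction energy of -22.7 kcal/mol or under has its saddle points at a median of 41%, the other half at 39%: 2 points apart, the more downhill half the further along, but step by step the tie is weak (a correlation of -0.45 between reaction energy and progress; short of -0.50): in this class the two halves do not part clearly; this step is of the more downhill half.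

Its class beside two others computed alike, in the order of their median reaction energies; each gives that median and the median of how far the bonds have come at the saddle points: a 1,3-dipolar cycloaddition of a nitrile imine to an alkene, 273 steps: -56.0 kcal/mol, 23%; this step's class, 174 steps: -22.7 kcal/mol, 40%; a [2+2] cycloreversion of a cyclobutanone to a ketene and an alkene, 32 steps: +22.7 kcal/mol, 52%.

On a next step of this step's class allow for 3 points to either side of the class's median: eight of ten or more of its steps lie within that.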